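`C[N:4]1[CH2:8][C@@H:1](C(F)(F)F)[C:5]1=O`

A: Two ring bonds have to go: C1-C5 breaks and C8-N4 breaks. Nothing new forms between the fragments.

B: Show me the molecule.

A: `C[N:4]1[CH2:8][C@@H:1](C(F)(F)F)[C:5]1=O`. It is a four-membered ring of N4, C8, C1 and C5. N4 carries a methyl group, C1 carries the trifluoromethyl group, and C5 is the carbonyl carbon.

B: And the two ring bonds that stay?

A: They are kept, one in each fragment. C1-C8 rises to a double bond in `FC(F)(F)[CH:1]=[CH2:8]`. N4-C5 rises to a double bond in `C[N:4]=[C:5]=O`.

B: So one molecule becomes two. The geometries, where do they come from?

A: The saddle point and the minima on both sides were optimised at B3LYP-D3(BJ)/def2-SVP in the gas phase. Every other level is a single point on those structures.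

B: Then my questions are these. How high is the climb at the geometry's own level? What does each other level give for it? How far does each number stand from the first, and in which direction?

A: A convention before any number: energies are given in electronic energy at B3LYP-D3(BJ)/def2-SVP in the gas phase, unless something else is named, and a barrier is counted from the reactant at its lowest located minimum. For the opening of the ring the calculation finds a 58.9 kcal/mol barrier in electronic energy above the reactant at its lowest located minimum at B3LYP-D3(BJ)/def2-SVP in the gas phase.

B: Take the other levels one by one.

A: The next level yields a 59.1 kcal/mol barrier in electronic energy above the reactant at its lowest located minimum at B3LYP/def2-SVP//B3LYP-D3(BJ)/def2-SVP in the gas phase. Then comes a 63.3 kcal/mol barrier in electronic energy above the reactant at its lowest located minimum at M06-2X/6-31G(d)//B3LYP-D3(BJ)/def2-SVP in the gas phase.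

B: And the remaining three?

A: One of them has a 60.6 kcal/mol barrier in electronic energy above the reactant at its lowest located minimum at ωB97M-V/def2-TZVP//B3LYP-D3(BJ)/def2-SVP in the gas phase. The next returns a 63.2 kcal/mol barrier in electronic energy above the reactant at its lowest located minimum at ωB97X-D/6-311+G(d,p)//B3LYP-D3(BJ)/def2-SVP in the gas phase. The sixth comes out as a 63.1 kcal/mol barrier in electronic energy above the reactant at its lowest located minimum at ωB97X-D/def2-TZVP//B3LYP-D3(BJ)/def2-SVP in the gas phase.

B: What of the energy of the whole step?

A: At the geometry's own level the fragments come with a 19.6 kcal/mol reaction energy in electronic energy between the separate, relaxed molecules of the two sides at B3LYP-D3(BJ)/def2-SVP in the gas phase. Then there is a 14.6 kcal/mol reaction energy in electronic energy between the separate, relaxed molecules of the two sides at B3LYP/def2-SVP//B3LYP-D3(BJ)/def2-SVP in the gas phase, and then a 22.6 kcal/mol reaction energy in electronic energy between the separate, relaxed molecules of the two sides at M06-2X/6-31G(d)//B3LYP-D3(BJ)/def2-SVP in the gas phase.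

B: Go on.

A: The list continues with an 18.5 kcal/mol reaction energy in electronic energy between the separate, relaxed molecules of the two sides at ωB97M-V/def2-TZVP//B3LYP-D3(BJ)/def2-SVP in the gas phase. After that stands a 19.8 kcal/mol reaction energy in electronic energy between the separate, relaxed molecules of the two sides at ωB97X-D/6-311+G(d,p)//B3LYP-D3(BJ)/def2-SVP in the gas phase, and finally an 18.5 kcal/mol reaction energy in electronic energy between the separate, relaxed molecules of the two sides at ωB97X-D/def2-TZVP//B3LYP-D3(BJ)/def2-SVP in the gas phase.

B: Now the shifts of the barrier, same order.

A: In electronic energy in the gas phase, the change from B3LYP-D3(BJ)/def2-SVP to B3LYP/def2-SVP//B3LYP-D3(BJ)/def2-SVP moves the barrier, counted from the reactant at its lowest located minimum, by 0.3 kcal/mol, which counts as about the same. In electronic energy in the gas phase, the change from B3LYP-D3(BJ)/def2-SVP to M06-2X/6-31G(d)//B3LYP-D3(BJ)/def2-SVP raises the barrier, counted from the reactant at its lowest located minimum, by 4.4 kcal/mol.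

B: The next one?

A: In electronic energy in the gas phase, the change from B3LYP-D3(BJ)/def2-SVP to ωB97M-V/def2-TZVP//B3LYP-D3(BJ)/def2-SVP raises the barrier, counted from the reactant at its lowest located minimum, by 1.7 kcal/mol.

B: And the two that are left?

A: In electronic energy in the gas phase, the change from B3LYP-D3(BJ)/def2-SVP to ωB97X-D/6-311+G(d,p)//B3LYP-D3(BJ)/def2-SVP raises the barrier, counted from the reactant at its lowest located minimum, by 4.3 kcal/mol. In electronic energy in the gas phase, the change from B3LYP-D3(BJ)/def2-SVP to ωB97X-D/def2-TZVP//B3LYP-D3(BJ)/def2-SVP raises the barrier, counted from the reactant at its lowest located minimum, by 4.3 kcal/mol.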